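The structures as drawn, `O(C(N(c1c(N)c(F)c(NCc2ncc(cc2F)C(F)(F)F)c([c:5]1)F)C[CH:7]=[CH2:9])=O)C1CC1>>c12N(C(=O)OC3CC3)C[C@@H:7]([CH2:9])[c:5]1c(c(NCc1ncc(cc1F)C(F)(F)F)c(F)c2N)F`, put a fluorine-bearing ring carbon on one side of C5 and, on the other, the ring carbon that holds the carbamate nitrogen. That nitrogen also carries the allyl group, with C7 as its internal alkene carbon and C9 as its terminal one. What has to change? One bond, C7-C5, forms, and C9-C7 drops to a single bond. What happens here is an attack of an aryl radical on an allyl group that closes a five-membered ring.

What should such a step cost? The forecaster reasoned that the radical would be very reactive and the closure strongly exothermic. It expected the fluorine next to C5 to make the radical more electrophilic. The forecaster thought the main costs would be geometric: the allyl arm would have to swing round, and the nitrogen would have to flatten somewhat. It concluded that some of this cost should remain in the barrier. It also expected an early transition state with a long C7-C5 distance, though the tight five-membered geometry should keep that distance from being extremely long.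

So how far apart are the two carbons at the saddle point? The calculation places C7-C5 at 2.32 Å at the saddle. The forecast of 2.30 Å for C7-C5 proved 0.02 Å too short. And the alkene bond? The computed structures have C9-C7 at 1.32 Å at the path's start, C9-C7 at 1.34 Å at the saddle point and C9-C7 at 1.48 Å at the product end.

What is the barrier? For the energies, values are gas-phase electronic energy, counted from the path's first minimum. The origin of both geometries and energies is a neural network potential, OrbMol v2. The closure has a 2.2 kcal/mol barrier. The blind forecast of 5.5 kcal/mol for the barrier ended up 3.3 kcal/mol too high. And what is the balance of the whole step? The calculation arrives at a reaction energy of -34.6 kcal/mol from start to end of the path. A single starting conformer stands behind the barrier. The potential was trained to match ωB97M-V in def2-TZVPD.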